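`CC(C)(C)[c:5]1[n:2][s:9][c:6](=O)[o:3]1`

A tert-butyl group sits on C5, a carbonyl oxygen sits on C6, and N2, S9 and O3 carry nothing beyond their ring neighbours, as the drawn reaction has it: `CC(C)(C)[c:5]1[n:2][s:9][c:6](=O)[o:3]1>>CC(C)(C)[C:5]#[N+:2][S-:9].O=[C:6]=[O:3]`.

As drawn, from left to right, this step is a loss of carbon dioxide from a 1,3,4-oxathiazol-2-one to a nitrile sulfide.

What does the reactant look like atom by atom? Going round `CC(C)(C)[c:5]1[n:2][s:9][c:6](=O)[o:3]1`, the path runs from C5 to N2, on to S9, on to C6, on to O3 and back to C5. That makes a ring of five atoms. C5 stands between N2 and O3, and it holds the tert-butyl group as its third neighbour. C6 stands between S9 and O3, and it holds the carbonyl oxygen as its third neighbour. The reactant carries no formal charge.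

Which bonds break? Two do: C5-O3 and S9-C6. Both are ring bonds, and they flank the pair of atoms C6 and O3, so that pair leaves the ring as one unit, with the carbonyl oxygen still on C6.

Does any new bond form? As drawn, none does. Every bond in the two products joins atoms that are already bonded in the reactant.

What does each atom keep? C5 keeps N2 and the tert-butyl group. C6 keeps its two oxygens. S9 keeps N2 alone, and O3 keeps C6 alone.

What becomes of the bonds that stay? C5-N2 is a ring bond in the reactant and stands as a triple bond in `CC(C)(C)[C:5]#[N+:2][S-:9]`. There the three atoms C5, N2 and S9 form an open chain, with the tert-butyl group on C5, a formal positive charge on N2 and a formal negative charge on S9. C6-O3 rises to a double bond in `O=[C:6]=[O:3]`, where C6 has O3 on one side and the former carbonyl oxygen on the other.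

So one ring gives two separate molecules in this step, and both ring bonds named above have to go on the way. How far along its path does the saddle point lie, and where does that place this step among its like?

Counted from the minimum at the reactant end of the path, the energies are electronic, at B3LYP-D3(BJ)/def2-SVP in the gas phase; how far a bond has come is measured by the share made of its change in Wiberg bond order from end to end of the path. 32.1 kcal/mol up to the saddle point, +9.7 kcal/mol from end to end of the path. At the saddle point C5-O3 measures 2.07 Å (bond order 0.25) and S9-C6 measures 2.18 Å (bond order 0.54). There the two breaking bonds have come 62% of their way on the mean; in its class, 44 steps computed alike, the median is 62% and eight of ten lie between 61% and 63%: this step lies at that median. These steps split at their median reaction energy, +8.6 kcal/mol: the less uphill half has its saddle points at a median of 62%, the other half at 62%: within a point of each other: in this class the two halves do not part; this step is of the more uphill half. Three classes, computed alike and ordered by their median reaction energies, each with that median and, behind it, the median of how far the bonds have come at its saddle points: 120 steps of the kind an epoxidation of an alkene by a peracid (the Prilezhaev reaction): -52.6 kcal/mol, 28%; 90 steps of the kind a [3,3]-sigmatropic rearrangement of an allylic imidate to an amide (the Overman type): -19.1 kcal/mol, 45%; this step's own class, 44 steps: +8.6 kcal/mol, 62%. In 100 of every 100 steps of this step's class the bond that stands in C5-O3's place is further along at the saddle point than the one in S9-C6's, in 0 the other way round; in 0 the two are level or no call can be made; in this step C5-O3 is the further along. On a next step of this step's class allow for one point to either side of the class's median: eight of ten or more of its steps lie within that.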